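`C[Si](C)(C)[C:4](/[CH:1]=[N:7]/C)=[N+:6]=[N-:3]`

Which bonds between C1, C4, N3, N6 and N7 have to be made and broken in `C[Si](C)(C)[C:4](/[CH:1]=[N:7]/C)=[N+:6]=[N-:3]>>C[Si](C)(C)[c:4]1[cH:1][n:7](C)[n:3][n:6]1`? As drawn, from left to right, this step is a ring closure of an alpha-diazoimine to a 1,2,3-triazole.

What does the reactant hold? It is an open chain. C4 carries the trimethylsilyl group and the diazo unit, with N6 bound to C4 and bearing the positive formal charge, and N3 at the end of the chain bearing the negative one. C4 is also bound to C1, which carries one hydrogen and is double-bonded to N7, and N7 carries a methyl group.

Which bond is new? N7-N3 forms, joining the imine nitrogen to the terminal nitrogen of the diazo unit. It is the one bond that forms, and none breaks.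

What becomes of the bonds next to it? In the product drawn with localised bonds, N7-C1 drops to a single bond, C1-C4 rises to a double bond and C4-N6 drops to a single bond.

What is the product? It is a five-membered ring of C4, C1, N7, N3 and N6, with no formal charge on any atom. N7 has three single bonds, to C1, N3 and the methyl carbon.

Every barrier here is an electronic energy at B3LYP-D3(BJ)/def2-SVP; the geometries are those optimised in the gas phase, and a solvent model enters by single-point energies on them; each barrier stands above the reactant at its lowest located minimum. This step's barrier stands at 13.2 kcal/mol in a conductor-like polarizable continuum model of acetonitrile and at 12.8 kcal/mol in the SMD (solvation model based on density) continuum model of acetonitrile: the change of model shifts the barrier by -0.4 kcal/mol. With 92 steps of this class counted, the barrier shifts by a median of -0.6 kcal/mol, in eight of ten steps by -0.7 kcal/mol to -0.4 kcal/mol; this step, itself counted, lies at the upper edge of that span. When a further step of the class is taken up, the barrier in the SMD model of acetonitrile is estimated as the one in the conductor-like model of acetonitrile less 0.6 kcal/mol; that estimate has a margin of 0.2 kcal/mol, the farthest that the span runs from its median; such a margin leaves each model's own error aside. Taking this step as the case, 13.2 kcal/mol less 0.6 kcal/mol is 12.6 kcal/mol, and the calculation in the SMD model of acetonitrile has 12.8 kcal/mol, so that 0.2 kcal/mol lies between the two, inside the margin; with nothing taken off the gap would be 0.4 kcal/mol.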